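Let us look at what is on the board before we ask anything of it. The dipole is `c1ccc([N+:6](=[CH2:5])[O-:7])cc1`: N6 in the middle carries the phenyl ring and a formal positive charge, O7 beside it carries a formal negative charge, and C5 on its other side is a methylene end with a double bond to N6. The alkene is `O=C(C(F)(F)F)[CH:4]=[CH2:8]`: C4 carries the trifluoroacetyl group, and C8 is the methylene end of the double bond C4-C8.

The two ends of the dipole, C5 and O7, have to meet the two carbons, C4 and C8, and there are two ways to pair them. In one pairing, C5-C4 forms and O7-C8 forms: `c1ccc([N+:6](=[CH2:5])[O-:7])cc1.O=C(C(F)(F)F)[CH:4]=[CH2:8]>>O=C(C(F)(F)F)[C@H:4]1[CH2:5][N:6](c2ccccc2)[O:7][CH2:8]1`. The new bond at C4 goes to carbon, and the paths of this pairing carry the names exo substituted carbon at carbon and endo substituted carbon at carbon. In the other pairing, C5-C8 forms and O7-C4 forms: `c1ccc([N+:6](=[CH2:5])[O-:7])cc1.O=C(C(F)(F)F)[CH:4]=[CH2:8]>>O=C(C(F)(F)F)[C@H:4]1[O:7][N:6](c2ccccc2)[CH2:5][CH2:8]1`. Here the new bond at C4 goes to oxygen, and the names are endo substituted carbon at oxygen and exo substituted carbon at oxygen. The product ring has five atoms either way: C4, C5, N6, O7 and C8. On either pairing, C5-N6 drops to a single bond and C4-C8 drops to a single bond. The two names within a pairing mark the same bonds: in endo the trifluoroacetyl group points to the side of the dipole's middle atom, in exo away from it.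

That gives us four paths. One convention for what comes: by bond order is meant the Wiberg bond order in the IAO basis, at B3LYP-D3(BJ)/def2-SVP. Now the open questions. How long are the new bonds at each saddle point, and how far have they come? How high is each barrier? Does the pairing separate the barriers, or the name within a pairing? And do the two new bonds advance evenly?

We take the saddle points one at a time. Start with the pairing through C5-C4, under the exo name: the saddle point shows lengths of 2.37 Å for C5-C4 and 1.92 Å for O7-C8 at the transition state of the exo substituted carbon at carbon path, and the two forming bonds have made 36% of their change in bond order on average. Now the other pairing, through C5-C8, under the endo name: the optimised structure has lengths of 2.08 Å for C5-C8 and 2.42 Å for O7-C4 at the transition state of the endo substituted carbon at oxygen path, and the two forming bonds have made 31% of their change in bond order on average. Back to C5-C4, under the endo name: the calculation finds lengths of 2.34 Å for C5-C4 and 1.90 Å for O7-C8 at the transition state of the endo substituted carbon at carbon path, and the two forming bonds have made 37% of their change in bond order on average. Then C5-C8 under the exo name: here we see lengths of 2.07 Å for C5-C8 and 2.39 Å for O7-C4 at the transition state of the exo substituted carbon at oxygen path, and the two forming bonds have made 33% of their change in bond order on average.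

Now the question of height. Unless the sentence names something else, read every energy as electronic energy at ωB97M-V/def2-TZVP on geometries from B3LYP-D3(BJ)/def2-SVP in the gas phase and every barrier as measured from the separated molecules. Taking the paths in the same sequence, we meet a barrier of 0.8 kcal/mol in electronic energy above the separated molecules at ωB97M-V/def2-TZVP//B3LYP-D3(BJ)/def2-SVP in the gas phase on the exo substituted carbon at carbon path. Next comes a barrier of 1.8 kcal/mol in electronic energy above the separated molecules at ωB97M-V/def2-TZVP//B3LYP-D3(BJ)/def2-SVP in the gas phase on the endo substituted carbon at oxygen path. Then we have a barrier of 0.2 kcal/mol in electronic energy above the separated molecules at ωB97M-V/def2-TZVP//B3LYP-D3(BJ)/def2-SVP in the gas phase on the endo substituted carbon at carbon path. The fourth is a barrier of 1.8 kcal/mol in electronic energy above the separated molecules at ωB97M-V/def2-TZVP//B3LYP-D3(BJ)/def2-SVP in the gas phase on the exo substituted carbon at oxygen path. Across the four we have a range of 1.6 kcal/mol between the lowest and the highest value of the barrier in electronic energy above the separated molecules at ωB97M-V/def2-TZVP//B3LYP-D3(BJ)/def2-SVP in the gas phase in the series.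

What of the two names in the pairing through C5-C4? The barrier in electronic energy above the separated molecules at ωB97M-V/def2-TZVP//B3LYP-D3(BJ)/def2-SVP in the gas phase of the endo substituted carbon at carbon path and that of the exo substituted carbon at carbon path lie 0.6 kcal/mol apart, which counts as about the same. The endo substituted carbon at carbon path and the exo substituted carbon at carbon path lie too close to name a winner. And the two names in the pairing through C5-C8? The barrier in electronic energy above the separated molecules at ωB97M-V/def2-TZVP//B3LYP-D3(BJ)/def2-SVP in the gas phase on the exo substituted carbon at oxygen path, 1.8 kcal/mol, and that on the endo substituted carbon at oxygen path, 1.8 kcal/mol, are about the same. Between the pairings, under the endo name, going from the endo substituted carbon at carbon path to the endo substituted carbon at oxygen path raises the barrier in electronic energy above the separated molecules at ωB97M-V/def2-TZVP//B3LYP-D3(BJ)/def2-SVP in the gas phase by 1.6 kcal/mol, from 0.2 kcal/mol to 1.8 kcal/mol.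

What sets the saddle points apart? Where do they stand along their paths? The transition state is early in all four paths. How evenly do the two new bonds advance? In rising order of the synchronicity at the transition state: the endo substituted carbon at oxygen path, 0.59; the exo substituted carbon at oxygen path, 0.65; the endo substituted carbon at carbon path, 0.74, and the exo substituted carbon at carbon path, 0.75, about the same. In the pairing through C5-C8, which of the new bonds has come further? C5-C8 is further along than O7-C4 at the transition state of the exo substituted carbon at oxygen path, and at the transition state of the endo substituted carbon at oxygen path, O7-C4 is less advanced than C5-C8.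

And the products, once the ring has closed? In rising order of the reaction energy in electronic energy between the separate, relaxed molecules of the two sides at ωB97M-V/def2-TZVP//B3LYP-D3(BJ)/def2-SVP in the gas phase: the exo substituted carbon at carbon path, -37.0 kcal/mol, and the endo substituted carbon at carbon path, -36.9 kcal/mol, about the same; the exo substituted carbon at oxygen path, -35.4 kcal/mol, and the endo substituted carbon at oxygen path, -35.1 kcal/mol, about the same.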